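Which bonds have to be made and broken in `C[CH:6]=[N+:1]=[N-:3].COC(=O)[CH:4]=[C:9](C)C>>COC(=O)[C@@H:4]1[C@@H:6](C)[N:1]=[N:3][C:9]1(C)C`? Two new bonds have to appear, and you can read them straight off the product: C6-C4 forms and N3-C9 forms. No bond is lost outright. C6-N1 drops to a single bond, and C4-C9 drops to a single bond as well. N1-N3 is drawn double on both sides.

Now look at the atoms themselves. C6 carries a methyl group and one hydrogen, C4 carries the ester group and one hydrogen, and C9 carries two methyl groups. N1 stands in the middle of its chain with a formal plus charge, and N3 stands at the end with a formal minus charge. You will find neither charge in the product. C4, C6, N1, N3 and C9 are joined up there, so the product holds a ring of five atoms. As drawn, from left to right, this step is a 1,3-dipolar cycloaddition of a diazo compound to an alkene.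

Where does the calculation start from? The saddle point and the minima on both sides were optimised at B3LYP-D3(BJ)/def2-SVP, in the gas phase, and every other level you meet today is a single point on those geometries. What shape does the saddle point have? There the reacting atoms form a ring of five atoms, and the shape is s-cis: the non-reacting carbonyl group on C4 has its oxygen on the same side of its bond to C4 as the double bond C4-C9.

Two questions are open. How far does the barrier differ from level to level? And how far does the reaction energy differ? Barriers are counted from the separated molecules; unless something else is named they are given in electronic energy, in the gas phase, at B3LYP-D3(BJ)/def2-SVP.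

So what happens when you leave the geometry's own level? Take the shifts one at a time. Going from B3LYP-D3(BJ)/def2-SVP to B3LYP/6-31G(d)//B3LYP-D3(BJ)/def2-SVP, in electronic energy in the gas phase, raises the barrier, counted from the separated molecules, by 8.2 kcal/mol. Now turn to a level with another name: going from B3LYP-D3(BJ)/def2-SVP to ωB97M-V/def2-TZVP//B3LYP-D3(BJ)/def2-SVP, in electronic energy in the gas phase, raises the barrier, counted from the separated molecules, by 3.3 kcal/mol. One further level remains: going from B3LYP-D3(BJ)/def2-SVP to ωB97X-D/6-311+G(d,p)//B3LYP-D3(BJ)/def2-SVP, in electronic energy in the gas phase, raises the barrier, counted from the separated molecules, by 3.8 kcal/mol.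

And the barriers themselves? The row opens with a barrier in electronic energy above the separated molecules at B3LYP-D3(BJ)/def2-SVP in the gas phase that comes to 9.1 kcal/mol. Next comes a barrier in electronic energy above the separated molecules at B3LYP/6-31G(d)//B3LYP-D3(BJ)/def2-SVP in the gas phase that comes to 17.3 kcal/mol. Then you have a barrier in electronic energy above the separated molecules at B3LYP-D3(BJ)/6-31G(d)//B3LYP-D3(BJ)/def2-SVP in the gas phase that comes to 8.0 kcal/mol. The row goes on with a barrier in electronic energy above the separated molecules at ωB97M-V/def2-TZVP//B3LYP-D3(BJ)/def2-SVP in the gas phase that comes to 12.4 kcal/mol, and it closes with a barrier in electronic energy above the separated molecules at ωB97X-D/6-311+G(d,p)//B3LYP-D3(BJ)/def2-SVP in the gas phase that comes to 12.9 kcal/mol.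

Now the reaction energies, in the same order. The row opens with a reaction energy in electronic energy between the separate, relaxed molecules of the two sides at B3LYP-D3(BJ)/def2-SVP in the gas phase that comes to -34.0 kcal/mol. Next comes a reaction energy in electronic energy between the separate, relaxed molecules of the two sides at B3LYP/6-31G(d)//B3LYP-D3(BJ)/def2-SVP in the gas phase that comes to -28.1 kcal/mol. Then you have a reaction energy in electronic energy between the separate, relaxed molecules of the two sides at B3LYP-D3(BJ)/6-31G(d)//B3LYP-D3(BJ)/def2-SVP in the gas phase that comes to -36.8 kcal/mol. The row goes on with a reaction energy in electronic energy between the separate, relaxed molecules of the two sides at ωB97M-V/def2-TZVP//B3LYP-D3(BJ)/def2-SVP in the gas phase that comes to -41.6 kcal/mol, and it closes with a reaction energy in electronic energy between the separate, relaxed molecules of the two sides at ωB97X-D/6-311+G(d,p)//B3LYP-D3(BJ)/def2-SVP in the gas phase that comes to -40.9 kcal/mol.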